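The reactant `C[C:7](C)([CH2:3][CH:6]=[CH2:1])[CH:5]=[CH2:4]` is a chain of six reacting carbon atoms with a vinyl group at each end. C7 is the only fully substituted atom among them. It carries two methyl groups, the vinyl group made of C5 and C4, and the methylene carbon C3. C3 is joined in turn to C6, and C6 is doubly bonded to the terminal methylene carbon C1. The two terminal methylene carbons, C1 and C4, have no bond to each other in the reactant. In the product `C[C:7](C)=[CH:5][CH2:4][CH2:1][CH:6]=[CH2:3]` they are joined, while C3 and C7 are no longer bonded.

Reading the two drawings side by side gives the whole list of changes. C1-C4 forms. C3-C7 breaks. C6-C3 rises to a double bond, and C7-C5 rises to a double bond. C1-C6 drops to a single bond, and C5-C4 drops to a single bond. The two methyl groups stay on C7 throughout, so they end on a doubly bonded carbon of the product. The six labelled atoms make up a ring of six atoms in the transition state, and the calculation finds this ring in the chair shape.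

The drawings leave several things open. How long are C1-C4 and C3-C7 at the points along the path? Where on the path does the transition state lie? Do the six changes run in a single sweep or in separate parts? How high is the barrier?

Two conventions are needed for what comes next. For the bonding, the charges are IAO charges and the bond orders are of Wiberg's kind, in the IAO basis. For the energies, energies are given in electronic energy at B3LYP-D3(BJ)/def2-SVP in the gas phase, unless something else is named, and a barrier is counted from the minimum at the reactant end of the path.

The place to look near the reactant end is the gap between the two terminal carbons and the bond from C3 to the carbon that bears the methyl groups: at 2% of the stretch of the path in which the bonds change the electronic energy at B3LYP-D3(BJ)/def2-SVP in the gas phase is 10.5 kcal/mol above the minimum at the reactant end of the path, with C1-C4 at 2.59 Å (bond order 0.06), C3-C7 at 1.62 Å (0.90).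

The next thing to look at is the same pair of distances near the top of the profile. There, at 51% of that stretch the energy is 30.3 kcal/mol, with C1-C4 at 2.13 Å (bond order 0.44), C3-C7 at 2.12 Å (0.44).

As for the place of the saddle point, the transition state comes at 51% of the stretch of the path in which the bonds change. Judged by how far the bond changes have come, the transition state is central.

The progress of each of the two sigma bonds can be located separately. According to the calculation, C3-C7 reaches half of its change at 48% of the stretch of the path in which the bonds change. Likewise, C1-C4 reaches half of its change at 54% of that stretch.

On the question of a single sweep or separate parts, along the path the bonds change in one stage.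

The height of the path remains. For the climb, the calculation gives a barrier of 30.3 kcal/mol in electronic energy above the minimum at the reactant end of the path at B3LYP-D3(BJ)/def2-SVP in the gas phase. A single-point energy on the same geometries gives a barrier of 37.3 kcal/mol in electronic energy above the minimum at the reactant end of the path at ωB97M-V/def2-TZVP//B3LYP-D3(BJ)/def2-SVP in the gas phase.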